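`[Cl:3][C:1][Cl:9].COC(=O)C[C:2]#[C:8]C(F)(F)F`

Start with what you can read off the drawing, before any energy comes in. C1 carries two chlorines, Cl3 and Cl9, and nothing else. C2 and C8 are joined by a triple bond. C8 carries the trifluoromethyl group. C2 carries a methylene, and that methylene leads on to the ester group. Here is the reaction as drawn: `[Cl:3][C:1][Cl:9].COC(=O)C[C:2]#[C:8]C(F)(F)F>>COC(=O)C[C:2]1=[C:8](C(F)(F)F)[C@@:1]1([Cl:3])[Cl:9]`. The step drawn here, read from left to right, is an addition of a singlet carbene to an alkyne (a cyclopropene forms). You can read the new bonds straight from the drawing: C1-C2 forms and C1-C8 forms. The drawn product has a three-membered ring with a double bond in it. Neither the ester group nor the trifluoromethyl group takes part in a bond that forms.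

What would you expect from these structures alone? Here is how a blind forecast went. The forecaster reasoned that the carbene should act as the electrophile. The forecaster judged that the trifluoromethyl group should deplete C8 of electron density, while the methylene side should leave C2 the richer and more accessible carbon, but it probably had the polarity backwards, since a trifluoromethyl group usually leaves the far carbon, here C2, the poorer one. It concluded that C1-C2 should change before C1-C8. The forecaster argued that an alkyne depleted in this way should slow the carbene somewhat. The forecaster pictured the carbene still distant from the alkyne at the transition state, and it concluded that the transition state should lie early. The forecaster inferred one saddle and no intermediate, so the path should run in a single stage.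

Now you can walk the path, and you need two conventions for that. For the numbers that come, unless something else is named, an energy here is an electronic energy at B3LYP-D3(BJ)/def2-SVP in the gas phase, and a barrier is counted from the complex of the two partners. Bond orders are Wiberg bond orders in the IAO basis and charges are IAO charges.

Watch C1 in the calculation, with its contacts to C2 and C8: at 3% of the stretch of the path in which the bonds change the electronic energy at B3LYP-D3(BJ)/def2-SVP in the gas phase is 1.9 kcal/mol above the complex of the two partners, with C1-C2 at 2.51 Å (bond order 0.08), C1-C8 at 2.83 Å (0.08).

Where does the transition state lie? The transition state comes at 25% of the stretch of the path in which the bonds change. On the character of that saddle point, the blind forecast that the transition state would be early holds: the two forming bonds have made 26% of their change in bond order at the transition state, on average: by that measure (under 40% early, over 60% late) it is early; where it lies on the way, in per cent of the stretch, is another measure.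

How high is the climb to it? The calculation gives a barrier of 8.5 kcal/mol in electronic energy above the complex of the two partners at ωB97M-V/def2-TZVP//B3LYP-D3(BJ)/def2-SVP in the gas phase. Beside it stands a barrier of 4.2 kcal/mol in electronic energy above the complex of the two partners at B3LYP-D3(BJ)/def2-SVP in the gas phase. The blind forecast of 12.0 kcal/mol for the barrier in electronic energy above the complex of the two partners at B3LYP-D3(BJ)/def2-SVP in the gas phase lies 7.8 kcal/mol over the calculated value.

Do C1-C2 and C1-C8 change together or one after the other? The blind forecast that C1-C2 would change before C1-C8 along the path has the numbers leaning its way: they put C1-C2 ahead, though not by enough on every measure for a firm call.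

How many stages does the path have? The forecast that the path would run in one stage holds: the path has a single stage.

Now go back to C1-C2 and C1-C8 further down the path: at 75% of the stretch of the path in which the bonds change the electronic energy at B3LYP-D3(BJ)/def2-SVP in the gas phase is 22.5 kcal/mol below the complex of the two partners, with C1-C2 at 1.46 Å (bond order 1.01), C1-C8 at 2.06 Å (0.67). The point at 75% of that stretch is not the path's end: its energy stands 42.3 kcal/mol above the minimum at the product end of the path. In the calculation the step has a -64.8 kcal/mol reaction energy in electronic energy between the minima at the two ends of the path at B3LYP-D3(BJ)/def2-SVP in the gas phase.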